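Student: A bromodiene and an aldehyde can close to a ring in four ways, so how do I keep those paths apart and compare them?

Tutor: Good question, and we will take it slowly, structures before numbers. Which atom of the diene ends up bonded to the carbonyl carbon, and what does the name endo or exo add to that choice?

Start with the molecules. The diene is `Br/[CH:4]=[CH:2]/[CH:1]=[CH2:7]`: C4 carries the bromine, C7 is the unsubstituted methylene end, and C2 and C1 lie between them. The aldehyde is `c1coc(C[CH:8]=[O:5])c1`: its carbonyl group is C8 and O5, and a methylene link joins C8 to the furan ring.

The carbonyl group can bridge C4 and C7 in two pairings. The ortho pairing is drawn as `Br/[CH:4]=[CH:2]/[CH:1]=[CH2:7].c1coc(C[CH:8]=[O:5])c1>>Br[C@@H:4]1[CH:2]=[CH:1][CH2:7][O:5][C@@H:8]1Cc1ccco1`, and there C4-C8 and C7-O5 form. The meta pairing is drawn as `Br/[CH:4]=[CH:2]/[CH:1]=[CH2:7].c1coc(C[CH:8]=[O:5])c1>>Br[C@H:4]1[CH:2]=[CH:1][CH2:7][C@@H:8](Cc2ccco2)[O:5]1`, and there C7-C8 and C4-O5 form. Compare the two rings as drawn. Each holds six atoms: C4, C2, C1, C7, O5 and C8. In the ortho product the carbon with the bromine is bonded directly to the carbon with the furan side chain. In the meta product O5 stands between those two carbons. In both pairings C8-O5 drops to a single bond and C2-C1 rises to a double bond, while C4-C2 and C1-C7 drop to single bonds.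

Each pairing then comes under two names, endo and exo. The bonds that form stay the same under both names, and the two products of one pairing are stereoisomers. That makes four paths: endo ortho, endo meta, exo meta and exo ortho. How long are the new bonds at each transition state, how high is each barrier, and how far has each path come?

Two conventions before we measure anything. First, bond orders are Wiberg bond orders in the IAO basis and charges are IAO charges, at B3LYP-D3(BJ)/def2-SVP. Second, what follows is electronic energy at ωB97M-V/def2-TZVP on geometries from B3LYP-D3(BJ)/def2-SVP in the gas phase, with each barrier counted from the separated molecules, wherever nothing else is named.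

Begin with the ortho pairing under the endo name. The optimised structure has lengths of 2.05 Å for C4-C8 and 2.01 Å for C7-O5 at the transition state of the endo ortho path. This path comes to a barrier on the endo ortho path of 23.1 kcal/mol in electronic energy above the separated molecules at ωB97M-V/def2-TZVP//B3LYP-D3(BJ)/def2-SVP in the gas phase.

Now swap the pairing, keeping the name. Here C7 meets C8 and C4 meets O5. The calculation finds lengths of 1.93 Å for C7-C8 and 2.15 Å for C4-O5 at the transition state of the endo meta path. This path has a barrier on the endo meta path of 22.4 kcal/mol in electronic energy above the separated molecules at ωB97M-V/def2-TZVP//B3LYP-D3(BJ)/def2-SVP in the gas phase.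

Stay with that pairing and change the name. The computed structure shows lengths of 2.00 Å for C7-C8 and 2.08 Å for C4-O5 at the transition state of the exo meta path. This path has a barrier on the exo meta path of 23.2 kcal/mol in electronic energy above the separated molecules at ωB97M-V/def2-TZVP//B3LYP-D3(BJ)/def2-SVP in the gas phase.

The fourth path returns to the ortho pairing. Its optimised structure has lengths of 2.11 Å for C4-C8 and 1.98 Å for C7-O5 at the transition state of the exo ortho path. This path shows a barrier on the exo ortho path of 24.0 kcal/mol in electronic energy above the separated molecules at ωB97M-V/def2-TZVP//B3LYP-D3(BJ)/def2-SVP in the gas phase.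

Now put the two endo paths side by side. The barrier in electronic energy above the separated molecules at ωB97M-V/def2-TZVP//B3LYP-D3(BJ)/def2-SVP in the gas phase of the endo ortho path and that of the endo meta path lie 0.7 kcal/mol apart, which counts as about the same. The endo meta path and the endo ortho path lie too close to name a winner. Across the four paths the calculation spans a range of 1.6 kcal/mol between the lowest and the highest value of the barrier in electronic energy above the separated molecules at ωB97M-V/def2-TZVP//B3LYP-D3(BJ)/def2-SVP in the gas phase in the series. For the outer pair of that span, from the endo meta path to the exo ortho path the barrier in electronic energy above the separated molecules at ωB97M-V/def2-TZVP//B3LYP-D3(BJ)/def2-SVP in the gas phase goes up by 1.6 kcal/mol, from 22.4 kcal/mol to 24.0 kcal/mol.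

What does the name add within one pairing? In the meta pairing, the barrier in electronic energy above the separated molecules at ωB97M-V/def2-TZVP//B3LYP-D3(BJ)/def2-SVP in the gas phase on the endo meta path, 22.4 kcal/mol, and that on the exo meta path, 23.2 kcal/mol, are about the same. In the ortho pairing, the barrier in electronic energy above the separated molecules at ωB97M-V/def2-TZVP//B3LYP-D3(BJ)/def2-SVP in the gas phase on the endo ortho path, 23.1 kcal/mol, and that on the exo ortho path, 24.0 kcal/mol, are about the same.

Where along its path does each transition state stand? For the ortho pairing, the transition state of the endo ortho path is central, and the transition state of the exo ortho path is central. For the meta pairing, the transition state of the endo meta path is early, and the transition state of the exo meta path is early.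

Which of the two new bonds has come further in the meta pairing? C7-C8 is further along than C4-O5 at the transition state of the endo meta path. Likewise, at the transition state of the exo meta path, C7-C8 is further along than C4-O5.

And the four ring products? In rising order of the reaction energy in electronic energy between the separate, relaxed molecules of the two sides at ωB97M-V/def2-TZVP//B3LYP-D3(BJ)/def2-SVP in the gas phase: the exo meta path, -35.3 kcal/mol; the endo meta path, -32.9 kcal/mol; the endo ortho path, -31.4 kcal/mol, and the exo ortho path, -30.7 kcal/mol, about the same.

One more look at the endo pair remains. The endo meta path has a barrier on the endo meta path of 16.8 kcal/mol in electronic energy above the separated molecules at B3LYP-D3(BJ)/def2-SVP in the gas phase. The endo ortho path has a barrier on the endo ortho path of 17.4 kcal/mol in electronic energy above the separated molecules at B3LYP-D3(BJ)/def2-SVP in the gas phase.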